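What happens to the atoms in this step, and where does its barrier stand among the steps of its class?

Let us start from the groups drawn on and next to the reacting atoms: `[H]/[N:8]=[C:3](/O)C[C:1](=O)[NH2:7]>>O=[C:1]1C[C@:3](O)([NH2:7])[NH:8]1`. By its class are meant the steps of two public data sets, computed anew, that share its pattern of bonds formed, broken and changed in order between the same elements.

The reactant is an open chain of three carbons. C1 and C3 are its two ends, and a methylene group joins them. C1 is a carbonyl carbon, and it also carries N7, an amino nitrogen with two hydrogens, which makes this end a primary amide. C3 carries a hydroxyl group and a double bond to N8, and N8 bears one hydrogen. That end is the imidic acid form of a second amide. Each end of the chain therefore holds one nitrogen and one oxygen.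

In this step each end forms a bond to the other end's nitrogen. C3-N7 forms, and C1-N8 forms. C1-N7 breaks, and C3-N8 drops to a single bond. All four changes belong to the same step, and at the saddle point the reacting atoms C1, N7, C3 and N8 form a ring of four atoms. As drawn, no hydrogen changes its atom, the carbonyl oxygen stays on C1, and the hydroxyl group stays on C3.

The product is a four-membered lactam, and its ring is new: C1, the methylene carbon, C3 and N8. C1 now bears N8 beside its carbonyl oxygen. C3 now bears the hydroxyl group, the amino group of N7 and the ring nitrogen N8, all through single bonds, and it is drawn as a stereocentre.

Counted from the minimum at the reactant end of the path: electronic energies, gas phase, geometries from B3LYP-D3(BJ)/def2-SVP throughout. -0.7 kcal/mol: by so much this step's barrier moves from B3LYP/def2-SVP, 83.6 kcal/mol, to B3LYP-D3(BJ)/def2-SVP, 82.9 kcal/mol. Eight of ten of the 101 steps of its class computed alike show a move between -1.7 kcal/mol and +0.2 kcal/mol, with a median of -0.6 kcal/mol: this step lies inside that span. In eight of ten or more of these steps the class's median, added to the barrier at B3LYP/def2-SVP, gave the barrier at B3LYP-D3(BJ)/def2-SVP to within 1.1 kcal/mol: on a next step of the class computed alike allow for that much. For this step the sum is 83.0 kcal/mol and the barrier at B3LYP-D3(BJ)/def2-SVP 82.9 kcal/mol: 0.1 kcal/mol apart, within the allowance; without the median added the miss is 0.7 kcal/mol; this step is one of the 101 steps counted.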